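Start with what the drawings show and ask what they can support. On the azide `N#CC[N:8]=[N+:2]=[N-:1]`, N8 carries the cyanomethyl group and N1 stands at the open end with no substituent. On the alkyne `Fc1ccc([C:5]#[CH:7])cc1`, C5 carries the fluorophenyl ring and C7 carries a hydrogen.

What has to be known next is which atom meets which. Each end of the azide must reach one alkyne carbon, and there are two ways to pair them. On the substituted carbon at terminal nitrogen path, N8-C7 and N1-C5 form, as in `N#CC[N:8]=[N+:2]=[N-:1].Fc1ccc([C:5]#[CH:7])cc1>>N#CC[n:8]1[n:2][n:1][c:5](-c2ccc(F)cc2)[cH:7]1`, and the ring as drawn is `N#CC[n:8]1[cH:7][c:5](-c2ccc(F)cc2)[n:1][n:2]1`. On the substituted carbon at substituted nitrogen path, N8-C5 and N1-C7 form, and the ring as drawn is `N#CC[n:8]1[n:2][n:1][cH:7][c:5]1-c1ccc(F)cc1`. Either way two bonds form and a five-membered ring closes. On the substituted carbon at substituted nitrogen path, the cyanomethyl group and the fluorophenyl ring end up on neighbouring ring atoms, N8 and C5. On the other path, C7 with its hydrogen stands beside N8.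

What can be argued from these drawings alone, by a forecaster who saw no number? The forecaster reasoned that the cyanomethyl group and the fluorophenyl ring would get in each other's way on the substituted carbon at substituted nitrogen path. It reasoned that the cyano group would lower the frontier orbitals of the azide. The forecaster thought that the azide acceptor orbital and the alkyne donor orbital would control the reaction. It argued that the large lobes would lie on N8 and C7 (a mistake for the azide, whose acceptor orbital has its larger lobe on the terminal nitrogen, N1), and, from that premise, that matching them would put N8 on C7 and N1 on C5. The forecaster expected that the substituted carbon at terminal nitrogen path would have the lower barrier, and that the two barriers would stay close.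

Unless something else is named, an energy here is an electronic energy at ωB97M-V/def2-TZVP on geometries from B3LYP-D3(BJ)/def2-SVP in the gas phase, and a barrier is counted from the separated molecules. On the ordering of the two paths, the blind forecast that the substituted carbon at terminal nitrogen path would have the lower barrier does not hold: the barrier in electronic energy above the separated molecules at ωB97M-V/def2-TZVP//B3LYP-D3(BJ)/def2-SVP in the gas phase on the substituted carbon at terminal nitrogen path, 20.0 kcal/mol, is higher than that on the substituted carbon at substituted nitrogen path, 17.8 kcal/mol. The blind forecast of 1.5 kcal/mol for the gap by which the substituted carbon at terminal nitrogen path would lie below the other, both barriers taken in electronic energy above the separated molecules at ωB97M-V/def2-TZVP//B3LYP-D3(BJ)/def2-SVP in the gas phase, came out 3.7 kcal/mol too large.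

How large is the gap, and which way does it run? In the calculation, the barrier in electronic energy above the separated molecules at ωB97M-V/def2-TZVP//B3LYP-D3(BJ)/def2-SVP in the gas phase of the substituted carbon at terminal nitrogen path lies 2.2 kcal/mol above that of the substituted carbon at substituted nitrogen path. The substituted carbon at substituted nitrogen path is favoured over the substituted carbon at terminal nitrogen path, of the paths computed.

A gap between two barriers still leaves open what the two saddle points look like. Charges and the progress of bonds need a definition before anything is quoted: by bond order is meant the Wiberg bond order in the IAO basis, by charge the IAO charge, at B3LYP-D3(BJ)/def2-SVP. Where on the path do the saddle points stand? The transition state is early in both paths.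

The lengths of the new bonds are the next thing to ask for. N1-C5 at the transition state of the substituted carbon at terminal nitrogen path, 2.25 Å, is longer than N8-C7, 2.18 Å. Read as progress of the bonds, at the transition state of the substituted carbon at terminal nitrogen path, N8-C7 and N1-C5 are about equally far along. In the rival structure, N8-C5 at the transition state of the substituted carbon at substituted nitrogen path, 2.27 Å, is longer than N1-C7, 2.11 Å.

What of the charges? The two paths are about the same in the charge on N8 and the charge on N1, all at the transition state. That leaves the two alkyne carbons to inspect. One saddle point has C7 with a charge of -0.19 e at the transition state of the substituted carbon at terminal nitrogen path and C5 with a charge of -0.04 e. The rival one has C7 with a charge of -0.21 e at the transition state of the substituted carbon at substituted nitrogen path and C5 with a charge of 0.00 e.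

Do the two rings differ as end points? The reaction energy in electronic energy between the separate, relaxed molecules of the two sides at ωB97M-V/def2-TZVP//B3LYP-D3(BJ)/def2-SVP in the gas phase on the substituted carbon at substituted nitrogen path, -73.2 kcal/mol, and that on the substituted carbon at terminal nitrogen path, -73.9 kcal/mol, are about the same.

One check remains: what do the two barriers look like at the level that supplied the geometries? The barrier in electronic energy above the separated molecules at B3LYP-D3(BJ)/def2-SVP in the gas phase on the substituted carbon at terminal nitrogen path, 14.4 kcal/mol, is higher than that on the substituted carbon at substituted nitrogen path, 11.8 kcal/mol.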